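What the forecaster could see were the drawn structures and the bonds that change, and no number from the calculation was open to it. The reaction as drawn is `C1CN(C(=O)OC(C)C)CCC1CO[c:7]1cnc([cH:1][cH:2]1)N1CCN(CC1)S(=O)(CCC)=O.[CH3:6]>>N1(S(=O)(=O)CCC)CCN(CC1)C1N=C[C:7](OCC2CCN(CC2)C(OC(C)C)=O)[C@H:2]([CH3:6])[CH:1]=1`.

The six-membered ring of the substrate holds one nitrogen. C7 bears the ether oxygen. C2 bears one hydrogen and stands between C7 and C1, and C1 is bonded to the ring carbon that carries the piperazine nitrogen. C6 is the carbon of the methyl radical. In the product, C2-C6 is a new bond, and C2 carries the methyl group beside its hydrogen.

In kind, the step is an addition of a small carbon radical to a ring carbon of a six-membered aromatic ring.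

The forecaster reasoned that the methyl radical was small and reactive but had only a weak polar preference. It reasoned that the cost of disrupting the ring would therefore dominate the barrier. The ring nitrogen should help a mildly nucleophilic radical a little, and the piperazine nitrogen and the ether oxygen should work slightly against that help. The forecaster expected the alkoxy group on C7 and the imine-like fragment to stabilise the product radical. The forecaster judged that the lone hydrogen on C2 would put little in the way of the attack. The forecaster assumed that attraction between the incoming radical and the large substrate would trim the barrier somewhat. It expected a step that released energy, though not a great deal of it. It also expected an early transition state, with the forming bond well beyond a normal single bond.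

The calculation can now be set beside this reasoning. Counting starts at the separate molecules, with gas-phase electronic energy. The energies and structures rest on a neural network potential, OrbMol v2.

For the addition of the methyl radical to C2, the calculation returns a 6.2 kcal/mol barrier. The blind guess of 8.5 kcal/mol for the barrier was 2.3 kcal/mol too high. For the step as a whole, next comes a reaction energy that comes to -18.2 kcal/mol between the separated, relaxed molecules of the two sides. The barrier is that of a single initial conformer.

The geometries remain to be read, beginning with the ring around the point of attack. For the ring bond to C7, the optimised structures give a C2-C7 distance of 1.39 Å at the start of the path, C2-C7 at 1.42 Å at the saddle and C2-C7 at 1.49 Å at the end of the path. For the ring bond to C1, they give C1-C2 of length 1.37 Å in the path's first minimum, C1-C2 at 1.40 Å in the transition structure and C1-C2 at 1.49 Å at the product end of the path. The forming bond comes out as C2-C6 at 1.55 Å at the product end and as C2-C6 at 2.18 Å at the saddle. The guess of 2.28 Å for C2-C6 turned out 0.10 Å too long. The potential approximates ωB97M-V with def2-TZVPD. A shift fitted to DFT on related steps raised the energy of the separated reactants by four tenths of a kcal/mol.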